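I start with what is drawn. Formaldehyde, `[CH2:1]=[O:4]`, carries only hydrogens on C1, next to its oxygen O4. The partner, `CCO/[C:8](C)=[O+:7]/[O-:2]`, has an ethoxy group and a methyl group on C8. C8 is double-bonded to the positive O7, and O7 bears the negative O2. In the product `CCO[C@:8]1(C)[O:4][CH2:1][O:2][O:7]1` the new bonds are C8-O4 and O2-C1. The product ring has five members, two carbons and three oxygens, and the oxygen-oxygen link is still there.

How high is the climb? The forecaster reasoned that the ethoxy group feeds lone-pair density into the carbonyl oxide and steadies it before it reacts. It thought that the methyl group adds a touch of the same. Both effects should push the barrier up from that of the unsubstituted dipole. The forecaster judged formaldehyde the most reactive carbonyl partner there is, so it expected a positive barrier that stays short of a tall one. For the reaction energy, the forecaster argued that two pi bonds are traded for two sigma bonds, which should release a great deal. It expected the steadied dipole to trim that release somewhat.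

Now I need a convention: barriers are counted from the separated molecules; unless something else is named they are given in electronic energy, in the gas phase, at ωB97M-V/def2-TZVP//B3LYP-D3(BJ)/def2-SVP. With that fixed, the calculation finds a barrier of -11.1 kcal/mol in electronic energy above the separated molecules at ωB97M-V/def2-TZVP//B3LYP-D3(BJ)/def2-SVP in the gas phase. On the height of the saddle point, the blind forecast of 9.0 kcal/mol for the barrier in electronic energy above the separated molecules at ωB97M-V/def2-TZVP//B3LYP-D3(BJ)/def2-SVP in the gas phase came out 20.1 kcal/mol too high. The other side of the step comes with a -51.0 kcal/mol reaction energy in electronic energy between the separate, relaxed molecules of the two sides at ωB97M-V/def2-TZVP//B3LYP-D3(BJ)/def2-SVP in the gas phase. The blind forecast of -42.0 kcal/mol for the reaction energy in electronic energy between the separate, relaxed molecules of the two sides at ωB97M-V/def2-TZVP//B3LYP-D3(BJ)/def2-SVP in the gas phase came out 9.0 kcal/mol too high.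

I go on through the kinds of energy. Zero-point energy is the vibrational energy a molecule keeps even in its lowest state. Here going from electronic energy to electronic energy with zero-point energy at B3LYP-D3(BJ)/def2-SVP in the gas phase raises the barrier, counted from the separated molecules, by 3.0 kcal/mol. Next I take the thermal step, where going from electronic energy to enthalpy at B3LYP-D3(BJ)/def2-SVP in the gas phase raises the barrier, counted from the separated molecules, by 1.8 kcal/mol. Then comes free energy, and the saddle point stands at a barrier of 3.5 kcal/mol in free energy (harmonic, 1 atm) above the separated molecules at ωB97M-V/def2-TZVP//B3LYP-D3(BJ)/def2-SVP in the gas phase. I change the treatment of the low modes and get a barrier of 3.7 kcal/mol in free energy (low modes after Grimme, 1 atm) above the separated molecules at ωB97M-V/def2-TZVP//B3LYP-D3(BJ)/def2-SVP in the gas phase. The standard state is left, and with it I arrive at a barrier of 1.8 kcal/mol in free energy (low modes after Grimme, 1 M) above the separated molecules at ωB97M-V/def2-TZVP//B3LYP-D3(BJ)/def2-SVP in the gas phase.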